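Two bonds have to change in `C[N:8](CN)[O:6][CH3:2]>>C[N+:8](CN)([O-:6])[CH3:2]`: C2-N8 forms and C2-O6 breaks. The steps classed with this one are steps that start from one molecule, taken from two public data sets and computed anew; they share one pattern of bonds with it: a carbon-nitrogen bond forms and a carbon-oxygen bond breaks. The sorting looks at the changing bonds and at which of them share an atom, at nothing beyond in the molecule; the members hold up to 10 non-hydrogen atoms. The reactant is an acyclic, uncharged molecule of six non-hydrogen atoms: three carbons, two nitrogens and one oxygen. N8 is the branch point of the molecule, with three single bonds: to a methyl group, to an aminomethyl group and to O6. O6 has two single bonds, to N8 and to C2. C2 is a methyl carbon with three hydrogens, and O6 is its one neighbour among the non-hydrogen atoms. The aminomethyl group consists of a methylene carbon on N8 and a terminal amino nitrogen with two hydrogens; neither of its atoms carries a label. The two atoms between which C2 changes partner, O6 and N8, are directly bonded to each other in the drawing. The product has a new bond at N8, which now bears four single bonds, two of them to methyl carbons, and a formal positive charge; O6, now bonded to N8 alone, bears a formal negative charge. The two barriers are taken from the minimum at the reactant end of the path; one level serves throughout, B3LYP-D3(BJ)/def2-SVP in the gas phase, for geometries and harmonic frequencies too; in this class one molecule passes through the saddle point. A barrier with zero-point energy is the electronic barrier plus the change in the energy that vibrations retain at absolute zero. For this step the calculation gives 72.6 kcal/mol in electronic energy and 70.8 kcal/mol with zero-point energy: its correction is -1.8 kcal/mol. Among 111 steps of this class the correction runs from -2.2 kcal/mol to -1.4 kcal/mol in four cases of five, with -1.9 kcal/mol as its median; the step told here lies inside that range. With 1.9 kcal/mol taken off, the electronic barrier met the barrier with zero-point energy within 0.5 kcal/mol in at least four of five counted steps; the same serves for a further step of the class. For this step the median correction gives 70.7 kcal/mol, the computed barrier 70.8 kcal/mol: a gap of 0.1 kcal/mol, inside the margin.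

How often such an estimate holds was counted on some computed cases of the class; for further cases it may hold less often.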